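`[CH:8]#[N+:4][NH-:1].COC(=O)c1ccc([C:3]#[CH:2])cc1`

Look first at what sits on the reacting atoms. C3 carries a benzene ring with a methyl ester group in the para position, and C2, its neighbour in the triple bond, carries one hydrogen. In the other molecule, C8 and N1 are the two ends of a three-atom chain, each with one hydrogen. N4 stands between them with a formal positive charge, and N1 has a formal negative charge. Here is the reaction as drawn: `[CH:8]#[N+:4][NH-:1].COC(=O)c1ccc([C:3]#[CH:2])cc1>>COC(=O)c1ccc(-[c:3]2[cH:8][n:4][nH:1][cH:2]2)cc1`. As drawn, from left to right, this step is a 1,3-dipolar cycloaddition of a nitrile imine to an alkyne. Two bonds form: C8-C3 and N1-C2.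

What would you predict from that? The forecaster reasoned that pairing C8 with the aryl-bearing C3 was the less favoured orientation. It expected that orientation to cost something on the barrier. The forecaster reasoned that the reactivity of the dipole should offset that cost.

Now we need a convention for the count. The setting, unless another is named: electronic energy, ωB97M-V/def2-TZVP//B3LYP-D3(BJ)/def2-SVP, the gas phase, with a barrier measured from the separated molecules. How high is the saddle point? The calculation gives a barrier that comes to 9.3 kcal/mol in electronic energy above the separated molecules at ωB97M-V/def2-TZVP//B3LYP-D3(BJ)/def2-SVP in the gas phase. On that height, the blind forecast of 13.0 kcal/mol for the barrier in electronic energy above the separated molecules at ωB97M-V/def2-TZVP//B3LYP-D3(BJ)/def2-SVP in the gas phase turned out 3.7 kcal/mol too high.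

But is that the only number you can call the barrier? Go through the kinds of energy, one at a time. With zero-point energy included, you reach a barrier that comes to 10.2 kcal/mol in electronic energy with zero-point energy above the separated molecules at ωB97M-V/def2-TZVP//B3LYP-D3(BJ)/def2-SVP in the gas phase. Enthalpy brings a barrier that comes to 9.8 kcal/mol in enthalpy above the separated molecules at ωB97M-V/def2-TZVP//B3LYP-D3(BJ)/def2-SVP in the gas phase. The free energy of activation is the free-energy difference between the saddle point and the starting point, the quantity that enters a rate constant. For this step you get a barrier that comes to 21.1 kcal/mol in free energy (harmonic, 1 atm) above the separated molecules at ωB97M-V/def2-TZVP//B3LYP-D3(BJ)/def2-SVP in the gas phase. Turn to the low modes and you find a barrier that comes to 22.0 kcal/mol in free energy (low modes after Grimme, 1 atm) above the separated molecules at ωB97M-V/def2-TZVP//B3LYP-D3(BJ)/def2-SVP in the gas phase. Back with the harmonic treatment, the standard state brings a barrier that comes to 19.2 kcal/mol in free energy (harmonic, 1 M) above the separated molecules at ωB97M-V/def2-TZVP//B3LYP-D3(BJ)/def2-SVP in the gas phase. With both changes made, you have a barrier that comes to 20.1 kcal/mol in free energy (low modes after Grimme, 1 M) above the separated molecules at ωB97M-V/def2-TZVP//B3LYP-D3(BJ)/def2-SVP in the gas phase.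

Where does the count start? Take the other starting point, and the calculation arrives at a barrier that comes to 12.7 kcal/mol in electronic energy above the complex of the two partners at ωB97M-V/def2-TZVP//B3LYP-D3(BJ)/def2-SVP in the gas phase. Counted from the complex of the two partners the barrier in electronic energy at B3LYP-D3(BJ)/def2-SVP in the gas phase is 4.8 kcal/mol higher than counted from the separated molecules. One caution: in a basis of this size each partner borrows the other's basis functions once the two are close, which lowers the complex and the transition state by a few kcal/mol against the separated molecules (basis-set superposition). In free energy, the complex as zero gives a barrier that comes to 16.8 kcal/mol in free energy (harmonic, 1 atm) above the complex of the two partners at ωB97M-V/def2-TZVP//B3LYP-D3(BJ)/def2-SVP in the gas phase.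

And where does the step lead? Before any numbers, the forecaster reasoned that the aromatic ring of the product should make the step downhill.

The path ends with a reaction energy of -107.5 kcal/mol in electronic energy between the minima at the two ends of the path at ωB97M-V/def2-TZVP//B3LYP-D3(BJ)/def2-SVP in the gas phase. The smaller basis gives a reaction energy of -105.0 kcal/mol in electronic energy between the minima at the two ends of the path at B3LYP-D3(BJ)/def2-SVP in the gas phase. The relaxed molecules show a reaction energy of -111.0 kcal/mol in electronic energy between the separate, relaxed molecules of the two sides at ωB97M-V/def2-TZVP//B3LYP-D3(BJ)/def2-SVP in the gas phase. The blind forecast of -82.0 kcal/mol for the reaction energy in electronic energy between the separate, relaxed molecules of the two sides at ωB97M-V/def2-TZVP//B3LYP-D3(BJ)/def2-SVP in the gas phase turned out 29.0 kcal/mol too high.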